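Notes to self on one radical ring closure. Bonds, as read off `c1[c:5]c(c(Cl)nc1C)N(C(=O)N(C1CCCCCC1)Cc1ccc(Oc2ccc(F)cc2)cc1)C[CH:2]=[CH2:9]>>Clc1c2N(C(N(C3CCCCCC3)Cc3ccc(Oc4ccc(F)cc4)cc3)=O)C[CH:2][CH2:9][c:5]2cc(n1)C`: C9-C5 forms, and C9-C2 becomes a single bond. The drawing cuts no bond outright.

C5 is the radical carbon of the pyridine ring, and it carries no hydrogen. The ring carbon bonded to C5 on the nitrogen side bears the urea nitrogen. That nitrogen holds the allyl group through a methylene: C2 is the inner alkene carbon, attached to that methylene, and C9 is the terminal carbon. Chlorine sits on the neighbouring ring carbon, beside the ring nitrogen. The far urea nitrogen carries a cycloheptyl group and a benzyl group with a fluorophenoxy substituent; neither is bonded to C5, C2 or C9. In the product, C2 is the radical carbon, inside the new ring.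

The drawing shows a six-membered ring closure by an aryl radical onto an allyl group.

Open questions: how far apart are C9 and C5 in the transition structure? How long is C9-C2 there? How large is the barrier, and where does the step land?

For the forming pair, the calculation places C9-C5 at 2.33 Å in the transition structure, beside a C9-C2 length of 1.35 Å at the transition state. To read those lengths, set them against the two drawn sides. The alkene carbons show C9-C2 measuring 1.32 Å in the path's first minimum. Against that stand C9-C2 at 1.49 Å at the product end of the path and C9-C5 at 1.51 Å at the product end of the path.

Now the energy. OrbMol v2 (a neural network potential) yielded both energies and geometries. For the numbers below, numbers mean gas-phase electronic energy, measured from the minimum on the reactant side. Closing this ring costs a barrier of 3.0 kcal/mol. Next comes a reaction energy of -40.6 kcal/mol, from the first minimum to the last. The path was followed from a single initial conformer. The potential was built to copy ωB97M-V with def2-TZVPD.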